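`CC(C)[C:8]#[N+:10][N-:7][CH:6]=[C:4](C)[CH3:2]`

The bonds to be made and broken are H2-C8 and H2-C2, in the reaction `CC(C)[C:8]#[N+:10][N-:7][CH:6]=[C:4](C)[CH3:2]>>CC(C)/[CH:8]=[N:10]/[N:7]=[CH:6]\[C:4](C)=[CH2:2]`. The step drawn here, read from left to right, is a [1,6] shift of hydrogen from a methyl group, cis to the dipole on the far carbon of the vinyl group, to the nitrile carbon of an N-vinyl nitrile imine, giving an azine. This shift is one of two rival steps of this nitrile imine, and this calculation does not show it to beat the other, ring closure to a 4H-pyrazole. In the reactant, C8 bears an isopropyl group and no hydrogen, and it is triple-bonded to N10, which carries a formal positive charge. N7, joined to N10, carries a formal negative charge. N7 is also joined to C6, a carbon with one hydrogen, and C6 is double-bonded to C4. C4 bears two methyl groups, and C2, which holds H2, is the carbon of one of them. H2 passes from C2 to C8, where H2-C8 is a new bond. C2, now with two hydrogens, becomes a methylene end as C2-C4 rises to a double bond. C4-C6 drops to a single bond, and C6-N7 rises to a double bond. N10-C8, triple as drawn in the reactant, is a double bond in the product. The product carries no formal charge, and N7 and N10 are each double-bonded to carbon. Every barrier here is an electronic energy at B3LYP-D3(BJ)/def2-SVP; nothing was optimised in a solvent model: the gas-phase geometries are kept, and the energy in such a model is computed on them as they are; as its zero a barrier has the reactant at its lowest located minimum. The barrier of this step is 25.5 kcal/mol in the gas phase, 24.6 kcal/mol in a conductor-like polarizable continuum model of acetonitrile: the change of medium shifts the barrier by -0.9 kcal/mol. Looking at all 99 counted steps of this class, the median shift of the barrier is -0.7 kcal/mol; eight of ten lie between -1.1 kcal/mol and -0.3 kcal/mol; this step, itself counted, lies within that span. As for a further step of this class, the estimate of the barrier in the conductor-like model of acetonitrile is the value in the gas phase less 0.7 kcal/mol; that estimate has a margin of 0.4 kcal/mol, the farthest that the span runs from its median; that margin is on the change of medium alone; more than half of the median shift is margin here (0.4 kcal/mol of 0.7 kcal/mol): the direction carries to a further step, the size much less so. On the present step 25.5 kcal/mol less 0.7 kcal/mol comes out at 24.8 kcal/mol; the barrier computed in the conductor-like model of acetonitrile is 24.6 kcal/mol, so that 0.2 kcal/mol lies between the two, inside the margin; the barrier in the gas phase, left as it is, lies 0.9 kcal/mol from the value computed in the conductor-like model of acetonitrile.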